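In the step `CC(N)([NH2:1])[CH:2]1[O:9][CH:6]1C>>C[C@@]1(N)[NH2+:1][C@@H:6](C)[C@@H:2]1[O-:9]`, C6-N1 forms and C6-O9 breaks. The steps of one class all share one pattern of changing bonds between the same elements; in this step a carbon-nitrogen bond forms and a carbon-oxygen bond breaks; the members are steps that start from one molecule, taken from two public data sets and computed anew. In the steps of one class the same bonds change and the same ones share an atom; the members have at most 10 non-hydrogen atoms.

What is the starting molecule? It is an epoxide: C2, C6 and O9 close a three-membered ring. C6 carries a methyl group and one hydrogen. C2 carries one hydrogen and a further carbon outside the ring. That carbon holds a methyl group and two amino groups, and N1 is the nitrogen of one of them.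

Which atoms come to be joined? N1 stands three bonds from C6, along the path through the outer carbon and C2. C6-N1 forms at the ring carbon that bears the methyl group, and at that same carbon C6-O9 breaks.

What is new in the product? It holds a four-membered ring of N1, C6, C2 and the outer carbon. N1 now bears two hydrogens and a formal positive charge. O9, bonded to C2 alone, bears a formal negative charge. C6 bears N1, C2, the methyl group and one hydrogen. The product is drawn with a defined configuration at its three ring carbons, the reactant with none.

Gas phase, electronic energies, barriers from the minimum at the reactant end of the path; the geometries come from B3LYP-D3(BJ)/def2-SVP. Between M06-2X/def2-TZVP and ωB97M-V/def2-TZVP this step's barrier moves by -4.9 kcal/mol: from 54.7 kcal/mol to 49.8 kcal/mol. Eight of ten of the 120 steps of its class computed alike show a move between -3.1 kcal/mol and -0.2 kcal/mol, with a median of -2.3 kcal/mol: this step lies under the lower end of that span. What carries over to a next step computed alike is the barrier at M06-2X/def2-TZVP plus the class's median, with an allowance of 2.1 kcal/mol, as an estimate of the barrier at ωB97M-V/def2-TZVP: in the class itself that held for eight of ten or more of the steps. Left as it stands, this step's 54.7 kcal/mol at M06-2X/def2-TZVP lies 4.9 kcal/mol from its barrier at ωB97M-V/def2-TZVP; the class's median added gives a sum of 52.4 kcal/mol, 2.6 kcal/mol away: outside the allowance. This step belongs to the 120 steps counted.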